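A: The step as drawn is `c1ccccc1C[C@H](S)C(N[C@H]1CCC[C@H](CCC)N(C1=O)[CH:5]C)=O.[CH2:2]=[CH:9]C#N>>N(C([C@@H](S)Cc1ccccc1)=O)[C@@H]1C(=O)N([C@@H:5]([CH2:2][CH:9]C#N)C)[C@H](CCC1)CCC`. The bond to make is C5-C2. No bond breaks, and C2-C9 turns into a single bond.

B: What sits on those atoms?

A: C5 carries one hydrogen, a methyl group and the ring nitrogen, which is also the nitrogen of an amide. That ring has seven members. C2 is the methylene end of the alkene, and C9 bears the cyano group and one hydrogen.

B: What kind of step is this, then?

A: What happens here is an attack of a carbon radical on an alkene that carries an acceptor group.

B: Which carbon is the radical centre in the product?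

A: C9, beside the cyano group. C5 has four single bonds there, one of them to C2.

B: How far apart are C5 and C2 at the saddle, and how long is C2-C9 in that structure?

A: The optimised saddle point has C5-C2 at 2.22 Å at the saddle, beside C2-C9 measuring 1.37 Å at the saddle point.

B: And what are the lengths of C2-C9 on either side of it?

A: The calculation gives C2-C9 of length 1.33 Å in the path's first minimum, and C2-C9 at 1.49 Å at the end of the path. The new bond appears as C5-C2 at 1.56 Å in the path's last minimum.

B: What is the barrier?

A: On the energies: gas-phase electronic energy is meant, measured from the complex of both partners. The origin of the energies and coordinates is the neural network potential OrbMol v2. The step has a barrier of 5.6 kcal/mol. Just one starting conformer and arrangement of the partners was followed.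

B: And the energy of the whole step?

A: The step comes with a reaction energy of -18.7 kcal/mol, from one end of the path to the other. The potential aims to copy ωB97M-V with def2-TZVPD.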